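`[Cl:6][C:9][Cl:1].CCOC[C:8]#[CH:3]`

Notes to self, reacting atoms first: C9 carries Cl6 and Cl1 and nothing else, C8 carries the ethoxymethyl group, and C3 carries one hydrogen. Drawn out, the step is `[Cl:6][C:9][Cl:1].CCOC[C:8]#[CH:3]>>CCOC[C:8]1=[CH:3][C@@:9]1([Cl:6])[Cl:1]`. As drawn, from left to right, this step is an addition of a singlet carbene to an alkyne (a cyclopropene forms). On the left stand two molecules: the dichlorocarbene `[Cl:6][C:9][Cl:1]`, whose C9 has two bonds, both to chlorine, and the terminal alkyne `[CH:3]#[C:8]COCC`, an ethyl ether, with C8 and C3 as its two triply bonded carbons. On the right stands one molecule, the cyclopropene `CCOC[C:8]1=[CH:3][C:9]1([Cl:6])[Cl:1]`, whose three-membered ring is made of C3, C8 and C9. Two bonds are new on the product side, C9-C3 and C9-C8, and no bond is gone. C3-C8 is drawn triple on the left and double on the right, where it is the ring's one double bond.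

Each reaction energy is taken between the separate, relaxed molecules of the two sides; both levels are run on one set of geometries, from B3LYP-D3(BJ)/def2-SVP; electronic energies in the gas phase are used throughout. This step's reaction energy reads -73.2 kcal/mol at B3LYP-D3(BJ)/def2-SVP and -64.1 kcal/mol at B3LYP-D3(BJ)/def2-TZVP; the shift is +9.1 kcal/mol. For this class (239 counted steps), the median shift is +8.1 kcal/mol, with eight of ten between +6.8 kcal/mol and +9.2 kcal/mol; this step is among those counted and lies inside that span. Given a further step of the class, the reaction energy at B3LYP-D3(BJ)/def2-TZVP is estimated as the one at B3LYP-D3(BJ)/def2-SVP plus 8.1 kcal/mol, usually to within 1.3 kcal/mol, that span's farthest reach from its median; such a margin covers the move from one level to the other and says nothing of the error left at the second. Applied to this step, the rule turns -73.2 kcal/mol into -65.1 kcal/mol (plus 8.1 kcal/mol); the calculation at B3LYP-D3(BJ)/def2-TZVP has -64.1 kcal/mol, 1.0 kcal/mol away, inside the margin.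

How often such an estimate holds was counted on some computed cases of the class; for further cases it may hold less often.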